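The forecaster had before it the drawn reactant `N[C:4](C(O)[CH:6]([NH2:7])[CH3:2])=[O:9]`, the drawn product `[H]/[N:7]=[CH:6]/C(O)[C:4](N)([OH:9])[CH3:2]`, the list of bonds that change, and the name of the method and the medium. It had no geometry of the saddle point, no energy and no bond order. The case is worth setting out item by item.

The drawn structures say the following. The methyl carbon C2 is bonded to C6 in the reactant and to C4 in the product: C6-C2 breaks and C2-C4 forms. The hydrogen H7 sits on N7 in the reactant and on O9 in the product: N7-H7 breaks and O9-H7 forms. C6-N7 rises to a double bond, and C4-O9 drops to a single bond. The carbon that bears the hydroxyl group stands between C6 and C4. The product side is one molecule, and the reacting atoms form a ring of six atoms at the transition state.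

The forecaster reasoned that a methyl group bridging two carbons that are not neighbours would be costly, since it has no lone pair and no pi system to hold it in a bridging position. It pictured the migrating carbon as weakly bound to both C6 and C4, and it expected that the skeleton would have to bend to bring the two centres near each other. The forecaster judged that the product would lie above the reactant in energy, and it thought that this would push bond formation on. It therefore expected a very high barrier. The new carbon-carbon bond was expected to be long yet engaged, the new bond from oxygen to hydrogen was expected to stand roughly in the middle of its formation, and the transition state was guessed to be central.

Now the geometry at the saddle point, where the calculation gives 2.02 Å for C2-C4 and 1.63 Å for O9-H7 and 2.43 Å for C6-C2 and 1.07 Å for N7-H7 at the transition state. For what follows on bond orders, charges are IAO charges and bond orders are Wiberg bond orders in the IAO basis, at B3LYP-D3(BJ)/def2-SVP on the data set's geometries. The calculation gives a C2-C4 bond order of 0.49 at the transition state and a C6-C2 bond order of 0.23 for the two bonds of the methyl carbon. For the two bonds of H7 it gives an O9-H7 bond order of 0.17 and an N7-H7 bond order of 0.72. The two bonds whose order changes without forming or breaking show a C6-N7 bond order of 1.57 and a C4-O9 bond order of 1.34. On how far the methyl carbon's bonds have come: C6-C2 stands at 77% of its change in bond order, and C2-C4 stands at 50% of its change in bond order. On the bonds of the hydrogen: N7-H7 stands at 21% of its change in bond order, and O9-H7 stands at 18% of its change in bond order. As a comparison within the one picture at the saddle point, C6-C2 is further along than C2-C4 at the transition state, and C2-C4 is further along than O9-H7 at the transition state. Over all four, on average the four forming and breaking bonds stand at 42% of their change in bond order at the transition state, and the calculation gives a synchronicity of 0.65 at the transition state. The charges computed there include -0.56 e on C2 at the transition state and 0.38 e on C4.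

The question of height comes next, and a convention is needed for it: unless something else is named, an energy here is an electronic energy at B3LYP-D3/TZVP in the gas phase, and a barrier is counted from the reactant as the data set optimised it on its own. The energies are the RGD1 data set's own, at B3LYP-D3/TZVP; the set assigned the saddle point to this reaction with a trained classifier and reports no path followed from it at a DFT level; bond orders and charges are ours, at B3LYP-D3(BJ)/def2-SVP on the data set's geometries. The calculation gives an 85.5 kcal/mol barrier in electronic energy at B3LYP-D3/TZVP in the gas phase (above the reactant as the data set optimised it on its own). Between the two sides it gives a reaction energy of 25.7 kcal/mol in electronic energy at B3LYP-D3/TZVP in the gas phase (between the molecules of the two sides, each as the data set optimised it on its own). For the back reaction it gives a reverse barrier of 59.8 kcal/mol in electronic energy at B3LYP-D3/TZVP in the gas phase (above the product as the data set optimised it on its own).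

The verdicts can then be taken one at a time. On the height: the blind forecast of 74.0 kcal/mol for the barrier in electronic energy at B3LYP-D3/TZVP in the gas phase (above the reactant as the data set optimised it on its own) came out 11.5 kcal/mol too low. On where the saddle point stands between the two sides: the blind forecast that the transition state would be central holds: the transition state is central. On the new carbon-carbon distance: the blind forecast of 2.15 Å for C2-C4 at the transition state came out 0.13 Å too long, which counts as a hit. On the distance from oxygen to hydrogen: the forecast of 1.25 Å for O9-H7 came out 0.38 Å too short.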